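Look at what the drawing puts on and next to the reacting atoms: `O=[S:2]1(=O)[CH2:9][CH:6]=[C:7](c2c(F)c(F)c(F)c(F)c2F)[CH2:8]1>>O=[S:2]=O.Fc1c(F)c(F)c([C:7]([CH:6]=[CH2:9])=[CH2:8])c(F)c1F`.

The step drawn here, read from left to right, is a cheletropic loss of sulfur dioxide from a 3-sulfolene to a diene.

What is the reactant? It is a ring of five members, S2, C8, C7, C6 and C9, and S2 carries two oxygen atoms, each doubly bonded to it. Which atoms flank the sulfur? C8 and C9, two methylene carbons with two hydrogens each. Between them lies the one double bond of this ring, C6-C7. C6 bears a single hydrogen. C7 bears no hydrogen; its substituent is a pentafluorophenyl group, a benzene ring with fluorine on all five of its remaining carbons. You can see at once that the two methylene carbons have different neighbours: C8 stands next to C7 with its aryl group, and C9 stands next to C6 with its hydrogen.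

Which bonds change? Take the sulfur first. Two bonds break, C9-S2 and C8-S2, in the same step, and the sulfur departs with its two oxygens as `O=S=O`. And what happens in the carbon framework? C9-C6 rises to a double bond, C7-C8 rises to a double bond, and C6-C7 drops to a single bond. The aryl ring stands apart from these changes, with every one of its bonds as drawn on both sides. What is new in the product? The four carbons now form an open chain, `[CH2:9]=[CH:6][C:7](=[CH2:8])c1c(F)c(F)c(F)c(F)c1F`, with C9 and C8 as its two methylene ends, each doubly bonded, while C6 keeps its hydrogen and C7 its aryl group.

Both barriers count from the reactant at its lowest located minimum, at B3LYP-D3(BJ)/def2-SVP in the gas phase, with geometries and harmonic frequencies of that level; in this class one molecule passes through the saddle point. Vibrations keep half a quantum each even at absolute zero: the zero-point energy; its change on the way to the saddle point goes into the barrier. 20.4 kcal/mol in electronic energy, 18.5 kcal/mol with zero-point energy: a correction of -1.9 kcal/mol. 488 reactions of the class are counted: their median correction is -2.0 kcal/mol, and four of five run from -2.2 kcal/mol to -1.7 kcal/mol. A margin of 0.3 kcal/mol around the electronic barrier less 2.0 kcal/mol took in at least four in five of these reactions: keep it for a further reaction. Here: 20.4 kcal/mol less 2.0 kcal/mol leaves 18.4 kcal/mol, against 18.5 kcal/mol computed: 0.1 kcal/mol apart, inside the margin. This step's electronic barrier is better taken from ωB97M-V/def2-TZVP, which on the same geometries gives 34.5 kcal/mol.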